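What can be said about this barrier before anything is computed for this molecule? Start with the drawings. The reactant `C#[C:3][N+:8](C)([O-:4])[C:5](C)=O` is an amine oxide: N8 carries a formal positive charge and four neighbours, namely the alkyne carbon C3, a methyl group, the acyl carbon C5 and the negatively charged oxygen O4. The product `C#[C:3][O:4][N:8](C)[C:5](C)=O` has the alkyne carbon on oxygen. C3 has moved from N8 to its neighbour O4, and the formal charges are gone. Two bonds tell the story: O4-C3 forms and N8-C3 breaks. O4 stays attached to N8 throughout, so the three reacting atoms O4, N8 and C3 make a ring of three atoms at the transition state.

Is there a set of related reactions to lean on? The members of the class share this much: O4-C3 forms, N8-C3 breaks, and N8-C5 changes its bond order, from one reactant molecule, in the RGD1 data set, computed anew at B3LYP-D3(BJ)/def2-SVP. Nothing else is shared by rule. The numbers of the class are counted over the 47 reactions of this class from the RGD1 data set that we have computed anew, each with a path of our own that joins its two ends.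

How close does such a card come when it is asked about its own members? A word on conventions comes ahead of the answer: energies are given in electronic energy at ωB97M-V/def2-TZVP//B3LYP-D3(BJ)/def2-SVP in the gas phase, unless something else is named, and a barrier is counted from the minimum at the reactant end of the path. Tested on itself, the card shows a mean absolute error of 8.0 kcal/mol for the card's own estimate of the barrier in electronic energy (the median of the other members), each member left out in turn.

Where does the class sit? The anchor is a median barrier of the class of 27.2 kcal/mol in electronic energy above the minimum at the reactant end of the path. The spread around it runs from a 10th-percentile barrier of the class of 18.2 kcal/mol to a 90th-percentile barrier of the class of 35.3 kcal/mol.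

What does that give for the ynamide oxide drawn above? Here the class card's estimate of 27.5 kcal/mol for the barrier in electronic energy above the minimum at the reactant end of the path at ωB97M-V/def2-TZVP//B3LYP-D3(BJ)/def2-SVP in the gas phase, made without this reaction, came out 9.2 kcal/mol too high. That figure is a statistic borrowed from neighbours. The calculation on the molecule itself finds a barrier of 18.3 kcal/mol in electronic energy above the minimum at the reactant end of the path at ωB97M-V/def2-TZVP//B3LYP-D3(BJ)/def2-SVP in the gas phase. For the whole step it comes to a reaction energy of -35.1 kcal/mol in electronic energy between the minima at the two ends of the path at ωB97M-V/def2-TZVP//B3LYP-D3(BJ)/def2-SVP in the gas phase.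

How does the three-atom ring look at the top of the climb? The card again offers a starting point. For the forming bond it holds a median O4-C3 length of 1.71 Å at the transition states of the class and a 90th-percentile O4-C3 length of 2.05 Å. For the breaking bond it holds a 10th-percentile N8-C3 length of 1.53 Å. The optimised saddle point of this reaction has O4-C3 at 1.66 Å and N8-C3 at 1.40 Å at the transition state. For the new bond, the class card's estimate of 1.71 Å for O4-C3 at the transition state, made without this reaction, came out 0.05 Å too long. For the old one, the class card's estimate of 1.59 Å for N8-C3 at the transition state, made without this reaction, came out 0.19 Å too long.

Which of the two bonds has come further, and where along the path does the saddle point lie? To speak of progress, bond orders are Wiberg bond orders in the IAO basis, at B3LYP-D3(BJ)/def2-SVP. By that measure, O4-C3 is further along than N8-C3 at the transition state. As for its place on the path, this is an early transition state.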